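The reactant `O=[C:7]=[N:9][NH:6][CH:3]=O` is an open chain. N9 is the nitrogen of an isocyanate group, joined by a double bond to C7, which carries a terminal oxygen. N9 is also bonded to N6, and N6 bears one hydrogen and the formyl carbon C3. The product `O=[C:7]1[N:9]([CH:3]=O)[NH:6]1` holds a ring of three atoms made of C7, N9 and N6, with the carbonyl oxygen of C7 outside the ring and the formyl group now on N9. Reading one structure against the other gives the changes. N6-C7 forms. C3-N9 forms. N6-C3 breaks. The formyl group thus moves from one nitrogen to its neighbour while the nitrogen that gives it up closes onto the isocyanate carbon, and at the transition state the reacting atoms make up a ring of four.

From the structures alone, the forecaster reasoned that the lone pair on N9 would reach for the electrophilic formyl carbon as the opening motion. It reasoned that N6 would become a competent nucleophile toward C7 only once its bond to the formyl carbon had lengthened, so the ring closure should trail the acyl migration. The forecaster pictured this as a path in two stages through a single saddle. The forecaster judged the small ring of the product to be costly next to the open chain, so the transition state should come late. The barrier was expected to carry both the cost of an acyl shift between neighbouring heteroatoms and that of the ring.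

Following the path needs two conventions. For the energies, barriers are counted from the minimum at the reactant end of the path; unless something else is named they are given in electronic energy, in the gas phase, at B3LYP-D3(BJ)/def2-SVP. For the bonds, charges are IAO charges and bond orders are Wiberg bond orders in the IAO basis.

The place to begin is the reactant end of the stretch, where the two contacts that are to become bonds can be set against the bond that is to go: at 2% of the stretch of the path in which the bonds change the electronic energy at B3LYP-D3(BJ)/def2-SVP in the gas phase is 21.5 kcal/mol above the minimum at the reactant end of the path, with N6-C7 at 2.09 Å (bond order 0.08), C3-N9 at 2.27 Å (0.03), N6-C3 at 1.41 Å (1.02). From here on the thing to watch is which of the three bonds moves, and when. For the ring closure, N6-C7 reaches half of its change at 44% of the stretch of the path in which the bonds change. For the arriving end of the formyl group, C3-N9 reaches half of its change at 64% of that stretch, and for its departing end, N6-C3 reaches half of its change at 61% of that stretch. Regarding the sequence, the blind forecast that C3-N9 would change before N6-C7 along the path does not hold: along the path C3-N9 lags behind N6-C7. The two ends of the migration can be asked about as a pair: along the path N6-C3 and C3-N9 change together. As to the number of stages, the blind forecast that the path would run in two stages does not hold: the path runs in one stage.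

Where on this stretch does the energy reach its top? In the calculation, the transition state lies at 65% of the stretch of the path in which the bonds change. The blind forecast that the transition state would be late holds: judged by how far the bond changes have come, the transition state is late.

The height of that top comes next. The path's own level yields a 66.5 kcal/mol barrier in electronic energy above the minimum at the reactant end of the path at B3LYP-D3(BJ)/def2-SVP in the gas phase. A single-point energy on the same geometries gives a 58.8 kcal/mol barrier in electronic energy above the minimum at the reactant end of the path at ωB97M-V/def2-TZVP//B3LYP-D3(BJ)/def2-SVP in the gas phase. The blind forecast of 52.0 kcal/mol for the barrier in electronic energy above the minimum at the reactant end of the path at B3LYP-D3(BJ)/def2-SVP in the gas phase was 14.5 kcal/mol too low.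

What remains is the product end of the stretch, where the same three distances can be read once again, now with the ring of three atoms in place and the formyl group on N9: at 98% of the stretch of the path in which the bonds change the electronic energy at B3LYP-D3(BJ)/def2-SVP in the gas phase is 47.4 kcal/mol above the minimum at the reactant end of the path, with N6-C7 at 1.37 Å (bond order 1.02), C3-N9 at 1.46 Å (0.92), N6-C3 at 2.21 Å (0.07).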